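`[O:1]=[CH2:7].C=[C:6](N)[NH:8]C(=O)O`

Look at the ring of four atoms that the saddle point of this step holds: O1, C7, N8 and C6. Where does each atom come from? Formaldehyde, `[CH2:7]=[O:1]`, brings O1 and C7. The other reactant, `C=[C:6](N)[NH:8]C(=O)O`, brings C6 and N8, bonded to each other. C6 also bears an amino group and a methylene end, and N8 bears a carboxy group.

Now turn to the product, `C=[C:6](N)[O:1][CH2:7][NH:8]C(=O)O`. What do you see there? C7 stands between O1 and N8, and O1 is bonded to C6. So C7-N8 forms, C6-O1 forms, N8-C6 breaks, and C7-O1 drops to a single bond. You can read all of this off the drawings.

The saddle point and the minima on both sides were optimised at B3LYP-D3(BJ)/def2-SVP in the gas phase. Every other level here is a single point on those geometries. What is still open? How high is the barrier of this step, and how far does its number differ from one level to another?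

For the energies that come, energies are given in electronic energy at B3LYP-D3(BJ)/def2-SVP in the gas phase, unless something else is named, and a barrier is counted from the separated molecules. Take the shifts ahead of the barriers, and begin with the dispersion term. At B3LYP-D3(BJ)/def2-SVP, in electronic energy, the D3(BJ) dispersion term lowers the barrier, counted from the separated molecules, by 4.9 kcal/mol. Now step away from the geometry's own level: what does the next level do to the barrier? In electronic energy in the gas phase, the change from B3LYP-D3(BJ)/def2-SVP to M06-2X/def2-TZVP//B3LYP-D3(BJ)/def2-SVP raises the barrier, counted from the separated molecules, by 4.1 kcal/mol. And the level after that one? In electronic energy in the gas phase, the change from B3LYP-D3(BJ)/def2-SVP to ωB97M-V/def2-TZVP//B3LYP-D3(BJ)/def2-SVP raises the barrier, counted from the separated molecules, by 3.4 kcal/mol.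

You have the shifts, so here are the barriers themselves, in the same order of levels. Keeping the structures of the saddle point and of the minima on both sides as B3LYP-D3(BJ)/def2-SVP gave them, the barrier in electronic energy above the separated molecules in the gas phase is 55.4 kcal/mol at B3LYP-D3(BJ)/def2-SVP, 60.4 kcal/mol at B3LYP/def2-SVP, 59.6 kcal/mol at M06-2X/def2-TZVP and 58.9 kcal/mol at ωB97M-V/def2-TZVP.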